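A: On first seeing `C/[C:3](=[N:1]/[O:9]N)[CH:4]=O`, the forecaster thought of a fragmentation in which everything happens in a single event. The drawn products are `C[C:3]#[N:1]` and `N[O:9][CH:4]=O`. The formyl carbon C4 leaves C3 and ends up on O9, and O9 leaves N1.

B: Which atoms make up the ring of the reacting centres?

A: C3, C4, O9 and N1, a ring of four atoms at the saddle point. C4-O9 forms, C3-C4 breaks and O9-N1 breaks.

B: What did the forecaster make of the energetics?

A: The forecaster reasoned that the products should pull hard on the reaction, since a nitrile and an ester linkage would replace a weak bond between oxygen and nitrogen and a single bond between two carbons. Yet it expected the four-centre geometry to be awkward, because the formyl carbon would have to reach O9 while still attached to C3. It thought that the lone pair on N1 would give the departing oxygen no help until that bond was well stretched. The forecaster argued that the methyl group on C3 should stabilise some developing cationic character there. The barrier was expected to be considerable yet passable, below what a homolytic cleavage would ask.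

B: And the geometry?

A: The forecaster pictured C3-C4 as clearly stretched beyond a single bond but not yet gone. It expected C4-O9 to be still long against the ester bond that it would become. The forecaster concluded that breaking and making would be roughly in balance, so that the transition state should be central.

B: Then to the optimised structures. Where does the new bond stand?

A: The saddle point has C4-O9 at 1.73 Å at the transition state, and the path ends with C4-O9 at 1.35 Å at the product end of the path. On that distance, the blind forecast of 1.85 Å for C4-O9 at the transition state was 0.12 Å too long, which counts as a hit.

B: And the bond between the two carbons?

A: It starts with C3-C4 at 1.50 Å at the reactant end of the path, and the calculation finds C3-C4 at 1.67 Å at the transition state. The forecast of 1.95 Å for C3-C4 was 0.28 Å too long.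

B: The forecast gave no length for O9-N1. What does the structure show?

A: The reactant minimum has O9-N1 at 1.38 Å at the reactant end of the path, and the saddle point has O9-N1 at 2.02 Å at the transition state.

B: Lengths are one scale. How far have the bonds come in bond order?

A: A word on definitions: the charges are IAO charges and the bond orders are of Wiberg's kind, in the IAO basis, at B3LYP-D3(BJ)/def2-SVP. By that scale C4-O9 has covered 46% of the way to its product bond order at the transition state, and C3-C4 has covered 33% of the way to its product bond order. For the third bond, O9-N1 has covered 63% of the way to its product bond order.

B: Can the two breaking bonds be put in sequence?

A: Yes: at the transition state, O9-N1 is further along than C3-C4, because the bond order of C3-C4 at the transition state, 0.67, is larger than that of O9-N1, 0.39. The bond that becomes the nitrile shows a C3-N1 bond order of 2.17 at the transition state.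

B: What of the average over the three?

A: In the computed bond orders, the three forming and breaking bonds have made 47% of their change in bond order on average. As to the position along the path, the blind forecast that the transition state would be central holds: this is a central transition state.

B: Which motion carries the system over the top?

A: The structure has a single imaginary frequency of 396i cm-1. Within that mode, of the stretching of the three forming and breaking bonds in the imaginary mode, C4-O9 makes up 46%, and of the stretching of the three forming and breaking bonds in the imaginary mode, O9-N1 makes up 19%.

B: Do the charges on the migrating carbon and on the oxygen shift?

A: The calculation goes from C4 with a charge of 0.22 e at the reactant end of the path to C4 with a charge of 0.31 e at the transition state. For the oxygen it goes from O9 with a charge of -0.18 e at the reactant end of the path to O9 with a charge of -0.27 e at the transition state.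

B: Now the energies. By which convention?

A: This one: unless something else is named, an energy here is an electronic energy at ωB97M-V/def2-TZVP on geometries from B3LYP-D3(BJ)/def2-SVP in the gas phase, and a barrier is counted from the minimum at the reactant end of the path. Across the whole step the computed result is a reaction energy in electronic energy between the minima at the two ends of the path at ωB97M-V/def2-TZVP//B3LYP-D3(BJ)/def2-SVP in the gas phase that comes to -43.3 kcal/mol.

B: How high is the climb?

A: The four-membered saddle point stands at a barrier in electronic energy above the minimum at the reactant end of the path at ωB97M-V/def2-TZVP//B3LYP-D3(BJ)/def2-SVP in the gas phase that comes to 48.2 kcal/mol. For the height, the blind forecast of 40.0 kcal/mol for the barrier in electronic energy above the minimum at the reactant end of the path at ωB97M-V/def2-TZVP//B3LYP-D3(BJ)/def2-SVP in the gas phase was 8.2 kcal/mol too low.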